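Which groups sit at the reacting atoms as drawn? The step is `Clc1cccc(/[CH:2]=[S+:9]/[O-:3])c1.C[C:4]#[C:8]C(F)F>>C[C:4]1=[C:8](C(F)F)[C@H:2](c2cccc(Cl)c2)[S:9][O:3]1`. In the sulfine, C2 carries one hydrogen and a phenyl ring with a chlorine in the meta position. C2 is double-bonded to S9, which bears a formal positive charge and is singly bonded to O3, which bears a formal negative charge. In the alkyne, a triple bond joins C4 and C8: C4 carries a methyl group and C8 a difluoromethyl group. As drawn, from left to right, this step is a 1,3-dipolar cycloaddition of a sulfine (a thiocarbonyl oxide) to an alkyne.

Which atoms of the two molecules meet? The chain C2, S9, O3 has C2 and O3 as its two ends, and the alkyne offers C4 and C8. As drawn, C2-C8 forms and O3-C4 forms. The carbon with the aryl ring therefore joins the carbon with the difluoromethyl group, and the oxygen joins the carbon with the methyl group. Two bonds form, and the drawing shows none breaking.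

What becomes of the multiple bonds already present? C2-S9 drops to a single bond. C8-C4 drops to a double bond. Neither formal charge remains in the drawn product.

What is new in the product, `C[C:4]1=[C:8](C(F)F)[C@H:2](c2cccc(Cl)c2)[S:9][O:3]1`? It holds a five-membered ring made up of C2, C8, C4, O3 and S9. C2 is now a stereocentre with four different substituents, drawn as one configuration: its hydrogen, its aryl ring, S9 and C8.

Geometries from B3LYP-D3(BJ)/def2-SVP; on them electronic energies in the gas phase, barriers from the complex of the two partners. From B3LYP-D3(BJ)/def2-SVP to B3LYP-D3(BJ)/def2-TZVP this step's barrier goes from 16.0 kcal/mol to 20.3 kcal/mol: by +4.3 kcal/mol. In its class, 42 steps computed alike, the same change comes to +4.8 kcal/mol in the median and to between +3.8 kcal/mol and +5.6 kcal/mol in eight of ten: this step lies inside that span. Add the class's median to a barrier at B3LYP-D3(BJ)/def2-SVP: in eight of ten or more of these steps the sum lay within 1.0 kcal/mol of the barrier at B3LYP-D3(BJ)/def2-TZVP; on a next step of the class allow for as much. For this step the sum is 20.8 kcal/mol and the barrier at B3LYP-D3(BJ)/def2-TZVP 20.3 kcal/mol: 0.5 kcal/mol apart, within the allowance; with nothing added the two barriers lie 4.3 kcal/mol apart; this step is one of the 42 steps counted.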